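Trust the drawing for connections and for nothing beyond them, and start at the reactant end of the path, with the two molecules on the left still as drawn. The step reads `[CH2:1]=[S+:9][O-:6].C[C:2](C)=[CH:8]C(F)F>>C[C:2]1(C)[CH2:1][S:9][O:6][C@H:8]1C(F)F`.

On the left, C1 is a methylene end joined by a double bond to S9; S9 bears a formal positive charge and carries O6, which bears a formal negative charge. In the other molecule, C2 bears two methyl groups and is joined by a double bond to C8, which bears one hydrogen and the difluoromethyl group.

The step drawn here, read from left to right, is a 1,3-dipolar cycloaddition of a sulfine (a thiocarbonyl oxide) to an alkene.

Now read the right side atom by atom. C1 is bonded to C2 and O6 to C8, so C2, C1, S9, O6 and C8 close a ring of five atoms. Two bonds form, C1-C2 and O6-C8. C1-S9 drops to a single bond, and C2-C8 drops to a single bond. The formal charges on S9 and O6 are gone from the drawing. No connection is lost outright: C1 and S9 remain joined, C2 and C8 remain joined, S9 and O6 remain joined. C2 keeps both methyl groups, and C8 keeps its hydrogen and the difluoromethyl group, so these groups end up on two neighbouring ring atoms.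

A drawing gives connections and charges; heights and distances along the path must come from a calculation. What follows is electronic energy at B3LYP-D3(BJ)/def2-SVP in the gas phase wherever nothing else is named, with each barrier counted from the complex of the two partners. The bond orders are of Wiberg's kind, in the IAO basis.

Take C1 and C2, then O6 and C8, the atoms of the two new bonds. How far apart do those pairs really stand, and at what cost in energy? At 24% of the stretch of the path in which the bonds change the electronic energy at B3LYP-D3(BJ)/def2-SVP in the gas phase is 18.5 kcal/mol above the complex of the two partners, with C1-C2 at 2.45 Å (bond order 0.16), O6-C8 at 2.39 Å (0.13).

C1-C2 and O6-C8 remain the bonds to watch. Where does the transition state lie? The transition state comes at 42% of the stretch of the path in which the bonds change, and judged by how far the bond changes have come, the transition state is early. The path has a single stage.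

How high does it stand, by one method and by a second? The calculation gives a 21.8 kcal/mol barrier in electronic energy above the complex of the two partners at B3LYP-D3(BJ)/def2-SVP in the gas phase. Beside it stands a 28.7 kcal/mol barrier in electronic energy above the complex of the two partners at ωB97M-V/def2-TZVP//B3LYP-D3(BJ)/def2-SVP in the gas phase.

Back to C1-C2 and O6-C8. What has become of them once the energy has passed its top? At 96% of the stretch of the path in which the bonds change the electronic energy at B3LYP-D3(BJ)/def2-SVP in the gas phase is 18.8 kcal/mol below the complex of the two partners, with C1-C2 at 1.60 Å (bond order 0.95), O6-C8 at 1.65 Å (0.86). In the calculation, the point at 96% of that stretch is not the path's end: its energy stands 15.3 kcal/mol above the minimum at the product end of the path. Across the path, the calculation finds a reaction energy of -34.1 kcal/mol in electronic energy between the minima at the two ends of the path at B3LYP-D3(BJ)/def2-SVP in the gas phase. Oxidised sulfur needs a larger basis than def2-SVP. On the same geometries the more reliable ωB97M-V/def2-TZVP gives this step a reaction energy of -29.1 kcal/mol.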